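The reacting atoms and the groups around them can be read off `C/[N+:3]([CH2-:2])=[CH:4]/C#N.CS(=O)(=O)/[CH:1]=[CH:7]/C>>CS(=O)(=O)[C@@H:1]1[CH2:2][N:3](C)[C@@H:4](C#N)[C@H:7]1C`. The step drawn here, read from left to right, is a 1,3-dipolar cycloaddition of an azomethine ylide to an alkene. In the ylide `C/[N+:3]([CH2-:2])=[CH:4]/C#N` the formal positive charge stands on N3, which also bears a methyl group, and the formal negative charge stands on C2, a methylene end with two hydrogens. N3 is joined by a double bond to C4, the second carbon end of the ylide, and C4 carries one hydrogen and a cyano group. That double bond is drawn with the cyano group trans to the methyl group on N3 and cis to C2. In the alkene `CS(=O)(=O)/[CH:1]=[CH:7]/C` the double bond C7-C1 joins two carbons with one hydrogen each. C1 bears a methylsulfonyl group, attached through sulfur, which also holds two oxygens and a methyl group; C7 bears a methyl group; and these two groups are drawn trans across the double bond. Two bonds form in this step: C4-C7 joins the cyano-bearing carbon of the ylide to the methyl-bearing carbon of the alkene, and C2-C1 joins the methylene end to the sulfonyl-bearing carbon. C7-C1 drops to a single bond, and so does N3-C4. The transition state of this step has the endo shape. The product `CS(=O)(=O)[C@@H:1]1[CH2:2][N:3](C)[C@@H:4](C#N)[C@H:7]1C` is a neutral, saturated five-membered ring of C1, C2, N3, C4 and C7, and its drawing gives C1, C4 and C7 each a defined configuration. Geometries from B3LYP-D3(BJ)/def2-SVP; on them electronic energies in the gas phase, barriers from the complex of the two partners. At B3LYP-D3(BJ)/def2-SVP the saddle point lies 12.4 kcal/mol below the separated molecules and above the complex to which they first bind, 18.0 kcal/mol below them: the barriers here count from that complex. Keep basis-set superposition in mind: with a double-zeta basis, partners that sit close use each other's basis functions, so the complex and the saddle point both come out a few kcal/mol too low relative to the separated molecules. The barrier of this step: 5.6 kcal/mol at B3LYP-D3(BJ)/def2-SVP; 6.7 kcal/mol at B3LYP-D3(BJ)/def2-TZVP; the move, +1.1 kcal/mol. In its class, 308 steps computed alike, the same change comes to +1.4 kcal/mol in the median and to between +0.8 kcal/mol and +1.9 kcal/mol in eight of ten: this step lies inside that span. For a next step of this class computed alike: add the class's median to the barrier at B3LYP-D3(BJ)/def2-SVP and allow for 0.6 kcal/mol: in eight of ten or more of these steps the sum lay that near the barrier at B3LYP-D3(BJ)/def2-TZVP. This step's own sum, 7.0 kcal/mol, misses its barrier at B3LYP-D3(BJ)/def2-TZVP by 0.3 kcal/mol: within the allowance; without the median added the miss is 1.1 kcal/mol; this step is itself among the 308 steps counted.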